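`CC(=O)[C@@H:5]1[O:2][CH:9]=[C:4]1C>>CC(=O)/[CH:5]=[C:4](\C)[CH:9]=[O:2]` is the acetyl member and `CC(C)(C)O[C@@H:5]1[C:4](C)=[CH:9][O:2]1>>CC(C)(C)O/[CH:5]=[C:4](\C)[CH:9]=[O:2]` the tert-butoxy member. One class holds both reactions shown: taken from left to right as drawn, either one is a four-electron ring opening of a 2H-oxete.

The two structures differ in one group, the one on C5: an acetyl group in the acetyl member, a tert-butoxy group in the tert-butoxy member. The acetyl group is joined to C5 through its carbonyl carbon, the tert-butoxy group through its oxygen atom. On the left-hand side of each reaction stands a ring of four atoms, one of them oxygen. Going round it, O2 is bonded to C5, C5 to C4, C4 to C9 and C9 back to O2, and the double bond of the ring lies between C4 and C9. On the right-hand side stands an open chain, with C9 as an aldehyde carbon at one end and the varied group on C5 at the other. The bond changes are the same in both members. O2-C5 breaks, and the ring is gone. O2-C9 rises to a double bond, C4-C5 rises to a double bond, and C9-C4 drops to a single bond. The varied group sits directly on an atom whose bonds change, on both sides: on the left-hand side C5 is a ring carbon bonded to O2 and C4, on the right-hand side a carbon of the C4-C5 double bond.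

In the solvent model no structure is relaxed again: reactants and products stand as optimised in the gas phase; either member's reaction energy is a difference between the reactant and the product, each at its lowest located minimum: right-hand side less left-hand side; neither the kind of energy nor the level changes: each number is an electronic reaction energy at B3LYP-D3(BJ)/def2-SVP; lower means more negative or less positive, and a lower member is named only where the two differ by more than 1.0 kcal/mol. Taken in the gas phase, the reaction energy is -29.7 kcal/mol in the acetyl member's case and -31.7 kcal/mol in the tert-butoxy member's, so that the tert-butoxy member lies 2.0 kcal/mol lower. In a conductor-like polarizable continuum model of acetonitrile the reaction energy of the acetyl member is -30.9 kcal/mol and that of the tert-butoxy member -34.2 kcal/mol; the two differ by 3.3 kcal/mol, with the tert-butoxy member the lower. Subtracting the acetyl member's reaction energy from the tert-butoxy member's gives the energy of a formal exchange: the tert-butoxy member's reaction forwards, the acetyl member's backwards. Putting the conductor-like model of acetonitrile in place of the gas phase shifts the acetyl member's reaction energy by -1.2 kcal/mol and the tert-butoxy member's by -2.5 kcal/mol; the difference reads -2.0 kcal/mol in the gas phase and -3.3 kcal/mol in the conductor-like model of acetonitrile and so changes by 1.3 kcal/mol. For this class the count runs over 368 pairs, which draw on 264 reactions: this change of medium shifts a reaction energy by 1.0 kcal/mol and the difference within a pair by 0.6 kcal/mol, median sizes; in eight pairs out of ten the difference changes by at most 1.1 kcal/mol; 303 pairs can be ranked in the gas phase, and in the conductor-like model of acetonitrile the ranking is unchanged in 289, reversed in none and lost, as too close, in 14; this pair is part of that count. Given a further pair from this class, take the difference as it stands in the gas phase and use that value in the conductor-like model of acetonitrile: eight pairs out of ten stay within 1.1 kcal/mol; the ranking is kept in 289 of 303 ranked pairs; single reaction energies are shifted more, but less than twice as much: 1.0 kcal/mol against 0.6 kcal/mol in the median; the accuracy of the continuum model is not what these counts test. For this pair the rule is off by 1.3 kcal/mol, a miss outside the 1.1 kcal/mol that covers eight pairs in ten; in the gas phase as in the conductor-like model of acetonitrile, the lower reaction energy belongs to the tert-butoxy member.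

How often such an estimate holds was counted on some computed cases of the class; for further cases it may hold less often.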